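Look first at what sits on the reacting atoms. In `[CH2:1]=[N+:5]=[N-:2]` the carbon C1 is a bare methylene end, joined to the central nitrogen N5, which carries the formal positive charge, and N2 at the terminus carries the negative one. In `[CH2:6]=[C:9](C)C1CC1` the carbon C6 is again a plain methylene end, while C9 bears a methyl group and a cyclopropyl ring. What has to happen to reach `C[C@@:9]1(C2CC2)[CH2:6][CH2:1][N:5]=[N:2]1`? The bond C1-C6 forms and the bond N2-C9 forms, and the reacting atoms make a ring of five atoms at the transition state. No bond is marked as breaking.

How high would you put the climb from the structures alone? The forecaster reasoned that two pi bonds are traded for two sigma bonds, which should release a great deal of energy. It expected the new ring and the lost delocalisation of the dipole to take something back. The forecaster thought that the quaternary centre made at C9 would trim the release a little further. For the barrier, the forecaster argued that the methyl and cyclopropyl groups would stabilise positive character developing at C9. It also judged that a doubly substituted alkene should be a poorer partner than a simple one, so that the barrier should lie somewhat above that of the parent case.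

Now you need a convention: energies are given in electronic energy at ωB97M-V/def2-TZVP//B3LYP-D3(BJ)/def2-SVP in the gas phase, unless something else is named, and a barrier is counted from the separated molecules. On those terms the saddle point stands at a barrier of 17.6 kcal/mol in electronic energy above the separated molecules at ωB97M-V/def2-TZVP//B3LYP-D3(BJ)/def2-SVP in the gas phase. On the height of the climb, the blind forecast of 16.0 kcal/mol for the barrier in electronic energy above the separated molecules at ωB97M-V/def2-TZVP//B3LYP-D3(BJ)/def2-SVP in the gas phase was 1.6 kcal/mol too low, which counts as a hit. The far side of the step lies at a reaction energy of -40.3 kcal/mol in electronic energy between the separate, relaxed molecules of the two sides at ωB97M-V/def2-TZVP//B3LYP-D3(BJ)/def2-SVP in the gas phase. The blind forecast of -38.0 kcal/mol for the reaction energy in electronic energy between the separate, relaxed molecules of the two sides at ωB97M-V/def2-TZVP//B3LYP-D3(BJ)/def2-SVP in the gas phase was 2.3 kcal/mol too high.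

Is that the only barrier you can quote for this saddle point? It is one of several. Walk through the kinds of energy in turn. To begin, going from electronic energy to electronic energy with zero-point energy at B3LYP-D3(BJ)/def2-SVP in the gas phase raises the barrier, counted from the separated molecules, by 1.8 kcal/mol. Next, going from electronic energy to enthalpy at B3LYP-D3(BJ)/def2-SVP in the gas phase moves the barrier, counted from the separated molecules, by 0.9 kcal/mol, which counts as about the same. Then comes the step you will notice: going from electronic energy to free energy (harmonic, 1 atm) at B3LYP-D3(BJ)/def2-SVP in the gas phase raises the barrier, counted from the separated molecules, by 13.2 kcal/mol. With the low modes handled after Grimme, the same saddle point carries a barrier of 31.1 kcal/mol in free energy (low modes after Grimme, 1 atm) above the separated molecules at ωB97M-V/def2-TZVP//B3LYP-D3(BJ)/def2-SVP in the gas phase.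

What about the standard state? It is the reference concentration, or pressure, at which every species is taken to be present when a free energy is quoted. Changing that reference alone leaves you with a barrier of 29.2 kcal/mol in free energy (low modes after Grimme, 1 M) above the separated molecules at ωB97M-V/def2-TZVP//B3LYP-D3(BJ)/def2-SVP in the gas phase.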